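Student: Looking at this ketene and its product, which bonds change, and between which atoms?

Tutor: Start with the groups on and beside the reacting atoms in the step as drawn: `O=[C:2]=[CH:8]/[CH:3]=[C:4](/c1ncco1)[CH:5]=[CH2:1]>>O=[C:2]1[CH2:1][CH:5]=[C:4](c2ncco2)[CH:3]=[CH:8]1`. The step drawn here, read from left to right, is a six-electron ring closure of a dienylketene to a cyclohexa-2,4-dienone. In the reactant, C2 is the ketene carbon: it carries the oxygen and is double-bonded to C8. C1 is a methylene end at the far terminus of the chain, double-bonded to C5. The chain between them runs through C8, C3, C4 and C5. C8, C3 and C5 each carry one hydrogen. C4 carries the oxazole ring, attached through the ring carbon that lies between its nitrogen and its oxygen. C4 stands one atom away from C1 on one side and from C8 on the other. C2-C1 forms, and it is the one new bond of the drawing. C2-C8 drops to a single bond, C8-C3 rises to a double bond, C3-C4 drops to a single bond, C4-C5 rises to a double bond, and C5-C1 drops to a single bond. The product is a cyclic ketone with a six-membered ring. In it, C1 is a methylene group between the carbonyl carbon C2 and C5. Barriers are told in electronic energy, at B3LYP-D3(BJ)/def2-SVP; the geometries are those optimised in the gas phase, and a solvent model enters by single-point energies on them; the zero of every barrier is the minimum at the reactant end of the path. This step's barrier is 6.3 kcal/mol in the gas phase and 6.4 kcal/mol in a conductor-like polarizable continuum model of acetonitrile; that makes a shift of +0.1 kcal/mol. Taking the 67 counted steps of the class together, the same change of medium shifts the barrier by -0.4 kcal/mol in the median, and by -0.5 kcal/mol to -0.1 kcal/mol in eight of ten; this step, itself counted, lies above that span. When a further step of the class is taken up, to get the barrier in the conductor-like model of acetonitrile, take 0.4 kcal/mol off the one in the gas phase; the margin that goes with the estimate is 0.3 kcal/mol, the farthest that the span runs from its median; the margin is as wide as the shift scatters in the class and says nothing of a model's accuracy; the margin of this class is larger than half of its median shift (0.3 kcal/mol against 0.4 kcal/mol): in eight of ten counted steps the barrier shifts the same way, by -0.5 kcal/mol at one end and -0.1 kcal/mol at the other. Carried out on this step, the rule gives 6.3 kcal/mol less 0.4 kcal/mol, that is 5.9 kcal/mol; computed in the conductor-like model of acetonitrile, the barrier is 6.4 kcal/mol, so that 0.5 kcal/mol lies between the two, outside the margin; the barrier in the gas phase, left as it is, lies 0.1 kcal/mol from the value computed in the conductor-like model of acetonitrile: nearer than the rule's estimate.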